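Notes to self, the drawn step: `c1c(c(O)cc(c1)[C@@H]1[C@H]2CO[C@H](c3[c:4]c(c(OC)cc3)OC[CH:1]=[CH2:9])[C@]2(CO1)O)OC>>c1c(c(cc(c1)[C@H]1OC[C@@]2(O)[C@@H]1CO[C@@H]2c1ccc(OC)c2[c:4]1[C@@H:1]([CH2:9])CO2)O)OC`. C4 is the aryl ring carbon drawn as the radical centre. One of its ring neighbours bears the allyl ether oxygen, and the other bears the benzylic carbon of the fused bicyclic ether. C1 is the internal alkene carbon of the allyl group, joined to the oxygen-bound methylene, and C9 is the terminal methylene. C1-C4 forms and C9-C1 falls to a single bond, which leaves C9 as the radical carbon of the product.

The drawing shows an attack of an aryl radical on an allyl group that makes a five-membered ring.

The forecaster reasoned that an aryl radical is very reactive. It expected a strongly exothermic addition because a strong aryl-carbon bond would replace a pi bond. The transition state should be early, with the forming bond long there. The forecaster judged the tether well suited to delivering C1 to the radical orbital. The forecaster expected the neighbouring bicyclic substituent to raise the barrier only slightly because the attack would come in the ring plane. The barrier might also include the cost of folding the allyl group.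

Now the geometry, with the alkene bond as the reference. The alkene shows C9-C1 at 1.32 Å at the start of the path. For the saddle-point structure, the calculation returns C1-C4 at 2.40 Å at the transition state, with a C9-C1 separation of 1.34 Å at the transition state. The forecast of 2.30 Å for C1-C4 ended up 0.10 Å too short. The closed ring shows C1-C4 of length 1.53 Å at the path's end, with C9-C1 at 1.49 Å at the product end of the path.

How high is the climb? Counting starts at the reactant-side minimum, in gas-phase electronic energy. OrbMol v2 (a neural network potential) provided both geometries and energies. This aryl radical closure has a barrier that comes to 2.4 kcal/mol. The blind guess of 5.0 kcal/mol for the barrier came out 2.6 kcal/mol too high. The ring closure carries a reaction energy that comes to -35.5 kcal/mol from one end of the path to the other. The path was traced from a single starting conformer. The potential imitates ωB97M-V in def2-TZVPD.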